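Reading the groups at the reacting atoms straight off the drawing: `O=C1CC[N+:6](=[CH2:8])[N-:5]1.COC[C:2]#[CH:7]>>COC[C:2]1=[CH:7][N:5]2C(=O)CC[N:6]2[CH2:8]1`. The step drawn here, read from left to right, is a 1,3-dipolar cycloaddition of an azomethine imine to an alkyne. C8 is a methylene end, drawn double to N6, and N6 carries the formal positive charge. N6 sits in a five-membered ring and is bonded directly to N5, which carries the formal negative charge. The other neighbour of N5 is the ring carbonyl carbon, and two methylene groups link that carbon back to N6. On the alkyne, C7 is the terminal carbon with one hydrogen, and C2 bears the methoxymethyl group. Two bonds form: C8-C2, joining the methylene end to the carbon with the methoxymethyl group, and N5-C7, joining the negatively charged nitrogen to the terminal carbon. C8-N6 drops to a single bond. C2-C7, triple in the alkyne, is drawn double in the product. The product carries no formal charges. Its new ring is five-membered, made of C2, C7, N5, N6 and C8, and shares the nitrogen-nitrogen bond with the original ring. A barrier is counted from the separated molecules; the barriers told here are electronic energies, all at B3LYP-D3(BJ)/def2-SVP; every structure stays as optimised in the gas phase; a solvent model changes the energy alone. For this step the calculation gives a barrier of 3.7 kcal/mol in the gas phase and of 6.8 kcal/mol in a conductor-like polarizable continuum model of toluene, a shift of +3.1 kcal/mol with the change of medium. In the class as counted, 187 steps, the shifts centre on a median of +1.7 kcal/mol, with eight of ten inside +1.0 kcal/mol to +3.0 kcal/mol; this step is one of the counted; it lies above that span. With a further step of the class in view, to get the barrier in the conductor-like model of toluene, add 1.7 kcal/mol to the one in the gas phase, the margin being 1.3 kcal/mol, the farthest that the span runs from its median; the margin tells how well the one medium's barrier can stand in for the other's, nothing on the continuum model's accuracy; at 1.3 kcal/mol the margin is over half of the median's 1.7 kcal/mol: the rule says which way the barrier shifts rather than how far. Worked through for this step, 3.7 kcal/mol plus 1.7 kcal/mol equals 5.4 kcal/mol; in the conductor-like model of toluene the calculation finds 6.8 kcal/mol, and that leaves 1.4 kcal/mol, outside the margin; without the 1.7 kcal/mol of the rule the gap is 3.1 kcal/mol.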